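`Fc1c(F)c(F)c([CH2:3][C:8]Cl)c(F)c1F`

H3-C8 is the bond to be made and H3-C3 the bond to be broken in `Fc1c(F)c(F)c([CH2:3][C:8]Cl)c(F)c1F>>Fc1c(F)c(F)c(/[CH:3]=[CH:8]/Cl)c(F)c1F`.

As drawn, from left to right, this step is a 1,2-shift of hydrogen in a singlet carbene.

What is the reactant? It is a benzene ring with fluorine atoms on five of its six carbons. The sixth ring carbon carries a side chain of two carbon atoms, and both reacting carbons lie in that chain. The two ring carbons flanking the point of attachment each bear fluorine.

Which atoms make up the chain? C3 is the methylene carbon joined directly to the ring. It bears two hydrogens: H3 and a second one that carries no label. C8 is joined to C3 and to one chlorine atom. It bears no hydrogen, and these two bonds are the only ones drawn at C8, which makes C8 the carbene carbon. No atom in the reactant carries a formal charge.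

What happens at these two carbons? C3 and C8 are directly bonded, so H3 stays within one pair of neighbouring atoms. H3-C3 breaks and H3-C8 forms. Reactant and product hold the same atoms, and no second molecule is drawn on either side of the arrow. The unnamed hydrogen stays on C3, the chlorine stays on C8, and the ring stays on C3. None of the carbon-fluorine bonds changes.

What is new in the product? C3-C8 rises to a double bond, which gives a chloroalkene carrying the fluorinated ring. C3 now bears the ring and one hydrogen, while C8 bears the chlorine and the former H3. As drawn, the ring and the chlorine stand trans across the new double bond.

Both barriers count from the reactant at its lowest located minimum, at B3LYP-D3(BJ)/def2-SVP, with geometries and harmonic frequencies of that level, as an ideal gas at 298.15 K and 1 atm; in this class one molecule passes through the saddle point. Added here are the changes in zero-point energy and thermal enthalpy and the entropy term, which is minus the temperature times the change in entropy.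

The barrier goes from 15.0 kcal/mol in electronic energy to 13.6 kcal/mol in free energy: by -1.4 kcal/mol. Over 117 counted reactions of the class: a median of -1.6 kcal/mol, -2.6 kcal/mol to -0.8 kcal/mol for four in five; here it lies inside that range.

Taking 1.6 kcal/mol off the electronic barrier of each of these reactions gave the one in free energy to within 1.0 kcal/mol in at least four cases in five: the margin to keep. 15.0 kcal/mol less 1.6 kcal/mol leaves 13.4 kcal/mol; computed: 13.6 kcal/mol; the gap, 0.2 kcal/mol, lies inside the margin.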